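The bonds to be made and broken are read from the reaction itself: `CS(=O)(=O)/[CH:5]=[CH:3]/[CH:1]=[CH2:7].C[C:2]#[C:6]C#N>>CS(=O)(=O)[C@H:5]1[CH:3]=[CH:1][CH2:7][C:6](C#N)=[C:2]1C`. Two bonds form, C7-C6 and C5-C2, and the drawing marks none for breaking. C7 is the methylene end of the four-carbon chain; C5 is its other end and carries the methylsulfonyl group. In the alkyne, C6 carries the cyano group and C2 the methyl group. Along the chain, C7-C1 drops to a single bond, C3-C5 drops to a single bond and C1-C3 rises to a double bond, while C6-C2 drops from a triple to a double bond. In the product, C5, C3, C1, C7, C6 and C2 make up a ring of six carbon atoms, with C1-C3 and C6-C2 as its two double bonds. As drawn, from left to right, this step is a Diels-Alder reaction with an alkyne as the dienophile.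

The saddle point of this step and the minima on both sides were optimised at B3LYP-D3(BJ)/def2-SVP in gas phase; at that saddle point the reacting atoms form a ring of six atoms. Every other level named here is a single point on those geometries. Two things stay open. How high does the saddle point stand above the separated molecules? And how far does that number differ from one level to another? What follows is electronic energy at B3LYP-D3(BJ)/def2-SVP in the gas phase, with each barrier counted from the separated molecules, wherever nothing else is named.

The shifts come first, one single point at a time. For the first single point, with B3LYP-D3(BJ)/def2-SVP as the reference, B3LYP-D3(BJ)/6-31G(d)//B3LYP-D3(BJ)/def2-SVP gives a barrier, counted from the separated molecules, that is 1.1 kcal/mol higher, in electronic energy in the gas phase. For the second, with B3LYP-D3(BJ)/def2-SVP as the reference, B3LYP-D3(BJ)/def2-TZVP//B3LYP-D3(BJ)/def2-SVP gives a barrier, counted from the separated molecules, that is 5.2 kcal/mol higher, in electronic energy in the gas phase. The third single point changes the functional as well as the basis set, and there with B3LYP-D3(BJ)/def2-SVP as the reference, M06-2X/6-311+G(d,p)//B3LYP-D3(BJ)/def2-SVP gives a barrier, counted from the separated molecules, that is 5.4 kcal/mol higher, in electronic energy in the gas phase. Taken in the same order and headed by the geometry's own level, the barrier in electronic energy above the separated molecules in the gas phase, always with the saddle point and the minima on both sides as optimised at B3LYP-D3(BJ)/def2-SVP, comes to 14.5 kcal/mol at B3LYP-D3(BJ)/def2-SVP, 15.6 kcal/mol at B3LYP-D3(BJ)/6-31G(d), 19.7 kcal/mol at B3LYP-D3(BJ)/def2-TZVP and 19.9 kcal/mol at M06-2X/6-311+G(d,p).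

The same levels also give the energy of the whole step, from the two reactants to the product `CC1=C(C#N)CC=C[C@@H]1S(C)(=O)=O`. For the geometries as optimised, the calculation arrives at a reaction energy of -67.9 kcal/mol between the separate, relaxed molecules of the two sides, in electronic energy at B3LYP-D3(BJ)/def2-SVP in the gas phase. The first single point yields a reaction energy of -66.4 kcal/mol between the separate, relaxed molecules of the two sides, in electronic energy at B3LYP-D3(BJ)/6-31G(d)//B3LYP-D3(BJ)/def2-SVP in the gas phase. The second brings a reaction energy of -58.3 kcal/mol between the separate, relaxed molecules of the two sides, in electronic energy at B3LYP-D3(BJ)/def2-TZVP//B3LYP-D3(BJ)/def2-SVP in the gas phase. The third closes the series with a reaction energy of -65.5 kcal/mol between the separate, relaxed molecules of the two sides, in electronic energy at M06-2X/6-311+G(d,p)//B3LYP-D3(BJ)/def2-SVP in the gas phase.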